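The methoxy member: `CO[C:9]1=[CH:4][C:8](=O)[C@H:5]1C>>CO/[C:9]([CH:4]=[C:8]=O)=[CH:5]\C`. The isopropyl member: `CC(C)[C:9]1=[CH:4][C:8](=O)[C@H:5]1C>>CC(C)/[C:9]([CH:4]=[C:8]=O)=[CH:5]\C`. As drawn, from left to right, either reaction is an electrocyclic ring opening of a cyclobutenone to a vinylketene.

One group separates the two structures: the methoxy member has a methoxy group on C9, and the isopropyl member has an isopropyl group there. Each reactant is a cyclobutenone, a four-membered carbon ring with a ketone and one ring double bond. Round the ring, C9 carries the changed group and a double bond to C4, C4 is joined to the carbonyl carbon C8, C8 is joined to C5, and C5, which bears a methyl group and a hydrogen, closes back to C9. In both reactions one ring bond breaks, C8-C5, and the ring opens. C4-C9 drops to a single bond. C8-C4 rises to a double bond, and so does C9-C5. The changed group stands on C9, next to C5, one end of the breaking bond. Each product is an open-chain vinylketene, with C8 double-bonded to C4 and to its oxygen, and the methoxy or isopropyl group on C9.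

The energies at both levels rest on the geometries optimised at B3LYP-D3(BJ)/def2-SVP; two barriers that lie 1.0 kcal/mol or less apart count as too close to call; a barrier means, for both members, the height above the reactant at its lowest located minimum; electronic energy and the gas phase apply to every barrier here. The methoxy member's barrier stands at 26.7 kcal/mol and the isopropyl member's at 28.0 kcal/mol at M06-2X/def2-TZVP: the two lie 1.3 kcal/mol apart, and the methoxy member has the lower barrier. At ωB97M-V/def2-TZVP, the methoxy member has a barrier of 27.4 kcal/mol and the isopropyl member one of 28.6 kcal/mol: the two lie 1.2 kcal/mol apart, and the methoxy member has the lower barrier. The barriers move by +0.7 kcal/mol for the methoxy member and by +0.6 kcal/mol for the isopropyl member between M06-2X/def2-TZVP and ωB97M-V/def2-TZVP: the gap (the isopropyl member's barrier less the methoxy member's) goes from +1.3 kcal/mol to +1.2 kcal/mol and so moves by 0.1 kcal/mol. For the 350 pairs counted in this class, which 307 reactions make up, the same change of level moves a barrier by 0.8 kcal/mol in the median and a pair's gap by 0.2 kcal/mol, sizes without sign; eight of ten gaps move by 0.4 kcal/mol or less; counted over the 223 pairs whose gap is called at M06-2X/def2-TZVP: the same order at ωB97M-V/def2-TZVP in 205, the other order in none, too close to call in 18; this pair is one of those counted. With a further pair of the class in view, the gap at ωB97M-V/def2-TZVP is usually found within 0.4 kcal/mol of the gap at M06-2X/def2-TZVP; a barrier by itself moves by 0.8 kcal/mol in the median, at least twice as far as a gap (0.2 kcal/mol); what is counted is what the change of level does to a pair's gap, not the error of either level. This pair's gap moves by 0.1 kcal/mol, within the allowance of 0.4 kcal/mol; the methoxy member has the lower barrier at M06-2X/def2-TZVP and at ωB97M-V/def2-TZVP alike: the order holds.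

How often such an estimate holds was counted on some computed cases of the class; for further cases it may hold less often.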